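Student: In `N(c1n(C2CCCCC2)nc(C)[c:1]1)(C(=O)Cn1nnc(n1)-c1nc(F)ccc1)C[CH:5]=[CH2:6]>>n1(CC(=O)N2c3[c:1](c(nn3C3CCCCC3)C)[C@@H:5]([CH2:6])C2)nc(nn1)-c1nc(F)ccc1`, which bonds change, and how high is the barrier?

Tutor: Begin with what surrounds the reacting atoms. C1 is a ring carbon of the pyrazole; it bears no hydrogen and carries the radical. One ring neighbour of C1 bears the methyl group, and the other bears the amide nitrogen. That nitrogen holds the allyl group, whose inner alkene carbon is C5 and whose terminal methylene is C6. The same nitrogen also carries the acyl chain with the tetrazole and fluoropyridine rings.

The step is an attack of an aryl radical on an allyl group that makes a five-membered ring.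

Comparing the two drawings, one new bond appears: C5-C1 forms. C6-C5 drops to a single bond, and in the product the radical sits on C6.

Now take the saddle point between these two pictures. How close are C5 and C1 there, and how long is the alkene bond? The transition state has C5-C1 at 2.25 Å at the transition state and C6-C5 at 1.35 Å at the saddle point. Set that beside the alkene in the reactant, which has C6-C5 measuring 1.32 Å at the path's reactant end. The product has C5-C1 measuring 1.51 Å at the product end of the path and C6-C5 at 1.48 Å at the path's product end.

So how high is the climb to that saddle point, and where does the step finish?

Both energies and geometries were computed with OrbMol v2 (a neural network potential).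

For the energies, the measure is gas-phase free energy (Grimme's treatment of low modes, 1 atm and 298 K), from the reactant-side minimum.

The ring closure has a barrier of 7.1 kcal/mol. A single initial conformer stands behind the barrier.

The step as a whole comes with a reaction energy of -27.0 kcal/mol, between the path's two minima. The potential aims to copy ωB97M-V with def2-TZVPD.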